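Two bonds have to be made in `c1csc([C:3]#[N+:9][O-:5])c1.CC[C:7]#[C:6]C>>CC[c:7]1[c:3](-c2cccs2)[n:9][o:5][c:6]1C`: C3-C7 and O5-C6, and the drawing breaks none outright. As drawn, from left to right, this step is a 1,3-dipolar cycloaddition of a nitrile oxide to an alkyne. Let us read the left side slowly. The thiophene ring is bonded to C3, and C3 is triply bonded to N9, which bears a positive charge and carries O5 with its negative charge. The partner is an alkyne, with an ethyl group on C7 and a methyl group on C6. On the right side, C3, N9, O5, C6 and C7 form a five-membered ring. The thiophene stays on C3, the ethyl group on C7 and the methyl group on C6. The carbon-nitrogen and carbon-carbon triple bonds of the left side have become bonds of that ring.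

We have a saddle point for this step, optimised at B3LYP-D3(BJ)/def2-SVP, and there the reacting atoms form a ring of five atoms. The minima on both sides come from that same level. Every other level on our board is a single point on these geometries. Two questions are open. How high is the barrier, and how much energy does the reaction release? And how far does each number differ from level to level?

What follows is electronic energy at B3LYP-D3(BJ)/def2-SVP in the gas phase, with each barrier counted from the separated molecules, wherever nothing else is named. For this saddle point we have a barrier of 11.3 kcal/mol above the separated molecules, in electronic energy at B3LYP-D3(BJ)/def2-SVP in the gas phase, and the step as a whole comes with a reaction energy of -79.1 kcal/mol between the separate, relaxed molecules of the two sides, in electronic energy at B3LYP-D3(BJ)/def2-SVP in the gas phase.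

Now we leave the geometries alone and change the level, beginning with B3LYP/6-31G(d). On those geometries we get a barrier of 17.4 kcal/mol above the separated molecules, in electronic energy at B3LYP/6-31G(d)//B3LYP-D3(BJ)/def2-SVP in the gas phase, and the step comes with a reaction energy of -73.5 kcal/mol between the separate, relaxed molecules of the two sides, in electronic energy at B3LYP/6-31G(d)//B3LYP-D3(BJ)/def2-SVP in the gas phase. With B3LYP-D3(BJ)/def2-SVP as the reference, B3LYP/6-31G(d)//B3LYP-D3(BJ)/def2-SVP gives a barrier, counted from the separated molecules, that is 6.1 kcal/mol higher, in electronic energy in the gas phase.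

We keep that basis set and turn to M06-2X/6-31G(d). Here the step has a barrier of 15.1 kcal/mol above the separated molecules, in electronic energy at M06-2X/6-31G(d)//B3LYP-D3(BJ)/def2-SVP in the gas phase, beside a reaction energy of -86.2 kcal/mol between the separate, relaxed molecules of the two sides, in electronic energy at M06-2X/6-31G(d)//B3LYP-D3(BJ)/def2-SVP in the gas phase. With B3LYP-D3(BJ)/def2-SVP as the reference, M06-2X/6-31G(d)//B3LYP-D3(BJ)/def2-SVP gives a barrier, counted from the separated molecules, that is 3.8 kcal/mol higher, in electronic energy in the gas phase.

Next the functional stays and the basis set changes, which brings us to M06-2X/def2-TZVP. On the board goes a barrier of 19.1 kcal/mol above the separated molecules, in electronic energy at M06-2X/def2-TZVP//B3LYP-D3(BJ)/def2-SVP in the gas phase, and beneath it a reaction energy of -77.7 kcal/mol between the separate, relaxed molecules of the two sides, in electronic energy at M06-2X/def2-TZVP//B3LYP-D3(BJ)/def2-SVP in the gas phase. With B3LYP-D3(BJ)/def2-SVP as the reference, M06-2X/def2-TZVP//B3LYP-D3(BJ)/def2-SVP gives a barrier, counted from the separated molecules, that is 7.8 kcal/mol higher, in electronic energy in the gas phase.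

With that basis set we take up PBE0-D3(BJ)/def2-TZVP. On the same geometries we now have a barrier of 14.0 kcal/mol above the separated molecules, in electronic energy at PBE0-D3(BJ)/def2-TZVP//B3LYP-D3(BJ)/def2-SVP in the gas phase, and the step comes with a reaction energy of -82.2 kcal/mol between the separate, relaxed molecules of the two sides, in electronic energy at PBE0-D3(BJ)/def2-TZVP//B3LYP-D3(BJ)/def2-SVP in the gas phase. With B3LYP-D3(BJ)/def2-SVP as the reference, PBE0-D3(BJ)/def2-TZVP//B3LYP-D3(BJ)/def2-SVP gives a barrier, counted from the separated molecules, that is 2.7 kcal/mol higher, in electronic energy in the gas phase.

One level remains, ωB97X-D/6-311+G(d,p), with a functional and a basis set of its own. We write down a barrier of 16.0 kcal/mol above the separated molecules, in electronic energy at ωB97X-D/6-311+G(d,p)//B3LYP-D3(BJ)/def2-SVP in the gas phase, and next to it a reaction energy of -80.3 kcal/mol between the separate, relaxed molecules of the two sides, in electronic energy at ωB97X-D/6-311+G(d,p)//B3LYP-D3(BJ)/def2-SVP in the gas phase. With B3LYP-D3(BJ)/def2-SVP as the reference, ωB97X-D/6-311+G(d,p)//B3LYP-D3(BJ)/def2-SVP gives a barrier, counted from the separated molecules, that is 4.7 kcal/mol higher, in electronic energy in the gas phase.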